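What sits on the reacting atoms in `CS[C:3](=[S:4])[O:2][CH2:1][CH2:5]c1ccc(Br)cc1>>CS[C:3]([SH:4])=[O:2].Brc1ccc([CH:5]=[CH2:1])cc1`? C1 is a methylene carbon bonded to O2, and O2 leads on to C3. C3 carries the doubly bound S4 and a methylthio group. C5, the neighbour of C1, carries a bromophenyl ring and H5. So the hydrogen that has to travel stands on the carbon next to the one that holds the oxygen, and the sulfur that has to receive it stands at the far end of the chain. What must change, if the drawing is to be trusted? H5-S4 forms, H5-C5 breaks and C1-O2 breaks. C5-C1 rises to a double bond, O2-C3 rises to a double bond, and C3-S4 drops to a single bond. As drawn, from left to right, this step is a Chugaev elimination.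

At the saddle point the reacting atoms form a ring of six atoms. That saddle point and the minima on both sides were optimised at B3LYP-D3(BJ)/def2-SVP, and every other level here is a single point on those geometries. Two questions stay open. How high is the barrier at each level? How far does each number stand from the one at the level of the geometries?

The level is B3LYP-D3(BJ)/def2-SVP in the gas phase, the energies are given in electronic energy and a barrier is counted from the reactant at its lowest located minimum, unless something else is named. The height comes before anything else, and for this step the calculation gives a barrier that comes to 37.7 kcal/mol above the reactant at its lowest located minimum, in electronic energy at B3LYP-D3(BJ)/def2-SVP in the gas phase. What happens when only the basis set is exchanged? On those geometries the calculation brings a barrier that comes to 38.8 kcal/mol above the reactant at its lowest located minimum, in electronic energy at B3LYP-D3(BJ)/6-31G(d)//B3LYP-D3(BJ)/def2-SVP in the gas phase. A sceptic next asks for a second functional on that same basis set, and here the answer is a barrier that comes to 47.1 kcal/mol above the reactant at its lowest located minimum, in electronic energy at M06-2X/6-31G(d)//B3LYP-D3(BJ)/def2-SVP in the gas phase. Keep that functional and exchange the basis set once more: on the same geometries this brings a barrier that comes to 45.3 kcal/mol above the reactant at its lowest located minimum, in electronic energy at M06-2X/def2-TZVP//B3LYP-D3(BJ)/def2-SVP in the gas phase. A third functional on that basis set remains to be heard, and it supplies a barrier that comes to 42.7 kcal/mol above the reactant at its lowest located minimum, in electronic energy at ωB97X-D/def2-TZVP//B3LYP-D3(BJ)/def2-SVP in the gas phase.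

The barrier is only one end of the question: what separates the reactant from the two products? The starting figure is a reaction energy of 12.0 kcal/mol between the separate, relaxed molecules of the two sides, in electronic energy at B3LYP-D3(BJ)/def2-SVP in the gas phase. With the basis set exchanged, the calculation gives a reaction energy of 15.0 kcal/mol between the separate, relaxed molecules of the two sides, in electronic energy at B3LYP-D3(BJ)/6-31G(d)//B3LYP-D3(BJ)/def2-SVP in the gas phase. The second functional contributes a reaction energy of 18.8 kcal/mol between the separate, relaxed molecules of the two sides, in electronic energy at M06-2X/6-31G(d)//B3LYP-D3(BJ)/def2-SVP in the gas phase. On its other basis set, the entry is a reaction energy of 12.1 kcal/mol between the separate, relaxed molecules of the two sides, in electronic energy at M06-2X/def2-TZVP//B3LYP-D3(BJ)/def2-SVP in the gas phase. The third functional closes the series with a reaction energy of 10.0 kcal/mol between the separate, relaxed molecules of the two sides, in electronic energy at ωB97X-D/def2-TZVP//B3LYP-D3(BJ)/def2-SVP in the gas phase.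

Now back to the barrier, and to the size and direction of each shift, taken in the same order. For the exchange of basis set, in electronic energy in the gas phase, the change from B3LYP-D3(BJ)/def2-SVP to B3LYP-D3(BJ)/6-31G(d)//B3LYP-D3(BJ)/def2-SVP raises the barrier, counted from the reactant at its lowest located minimum, by 1.1 kcal/mol. Next comes the second functional, where in electronic energy in the gas phase, the change from B3LYP-D3(BJ)/def2-SVP to M06-2X/6-31G(d)//B3LYP-D3(BJ)/def2-SVP raises the barrier, counted from the reactant at its lowest located minimum, by 9.4 kcal/mol. With its other basis set, in electronic energy in the gas phase, the change from B3LYP-D3(BJ)/def2-SVP to M06-2X/def2-TZVP//B3LYP-D3(BJ)/def2-SVP raises the barrier, counted from the reactant at its lowest located minimum, by 7.6 kcal/mol. For the third functional, in electronic energy in the gas phase, the change from B3LYP-D3(BJ)/def2-SVP to ωB97X-D/def2-TZVP//B3LYP-D3(BJ)/def2-SVP raises the barrier, counted from the reactant at its lowest located minimum, by 5.0 kcal/mol.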